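`COC(OC)[C@H:3]([CH:6]=[CH2:5])[N+:1](C)(C)[O-:7]>>COC(OC)/[CH:3]=[CH:6]\[CH2:5][O:7][N:1](C)C`

`C[N+:1](C)([C@@H:3](c1ccncc1)[CH:6]=[CH2:5])[O-:7]>>C[N:1](C)[O:7][CH2:5]/[CH:6]=[CH:3]\c1ccncc1`

As drawn, from left to right, either reaction is a [2,3]-Meisenheimer rearrangement of an allylic amine oxide.

The single change between the two structures is the group on C3: the dimethoxymethyl member has there a carbon that bears one hydrogen and two methoxy groups, and the 4-pyridyl member has a pyridine ring bonded through the ring carbon opposite its nitrogen. The rest of the two reactants is identical. Each is a tertiary amine oxide: N1 carries a positive formal charge, two methyl groups, C3 and O7, and O7 carries a negative formal charge. C3 also bears one hydrogen and a vinyl group, in which C6 is double-bonded to the terminal methylene carbon C5. In both reactions C5-O7 forms and C3-N1 breaks; C5-C6 drops to a single bond, and C6-C3 rises to a double bond. The changed group stands directly on C3, one end of the breaking bond. Each product is an uncharged hydroxylamine ether: N1 keeps its two methyl groups and is joined to O7, O7 to C5, and C5 to C6. The double bond between C6 and C3 is drawn cis, with C5 and the changed group on the same side.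

Two barriers that lie 1.0 kcal/mol or less apart count as too close to call; for either member a barrier is the height above the reactant at its lowest located minimum; all barriers here are electronic energies in the gas phase; one set of geometries, from B3LYP-D3(BJ)/def2-SVP, serves both levels.

The dimethoxymethyl member comes to a barrier of 16.5 kcal/mol at B3LYP/def2-SVP, the 4-pyridyl member to one of 11.1 kcal/mol: the two lie 5.4 kcal/mol apart, and the 4-pyridyl member has the lower barrier.

At B3LYP-D3(BJ)/def2-SVP the barrier is 15.8 kcal/mol for the dimethoxymethyl member and 10.5 kcal/mol for the 4-pyridyl member; the 4-pyridyl member's is the lower by 5.3 kcal/mol.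

The change from B3LYP/def2-SVP to B3LYP-D3(BJ)/def2-SVP moves the dimethoxymethyl member's barrier by -0.7 kcal/mol and the 4-pyridyl member's by -0.6 kcal/mol: the gap (the 4-pyridyl member's barrier less the dimethoxymethyl member's) goes from -5.4 kcal/mol to -5.3 kcal/mol and so moves by 0.1 kcal/mol.

For the 68 pairs counted in this class, which 48 reactions make up, the median size of a barrier's move is 0.7 kcal/mol, that of a gap's move 0.4 kcal/mol; 0.6 kcal/mol or less is the move of eight gaps in ten; the order that is called at B3LYP/def2-SVP, in 39 pairs, stands at B3LYP-D3(BJ)/def2-SVP in 33, is turned round in none and is too close to call in 6; this pair is one of those counted.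

If a further pair of this class is in question, carry the gap over from B3LYP/def2-SVP to B3LYP-D3(BJ)/def2-SVP unchanged and allow 0.6 kcal/mol, which covers eight cases of ten; against a gap's 0.4 kcal/mol, a barrier's own median move is 0.7 kcal/mol: more, but not twice as much; these numbers are on the change of level alone, not on how true either level is.

For this pair the gap's move is 0.1 kcal/mol: within the 0.6 kcal/mol that covers eight cases of ten; the pair's order holds: the 4-pyridyl member has the lower barrier at B3LYP/def2-SVP and at B3LYP-D3(BJ)/def2-SVP.

How often such an estimate holds was counted on some computed cases of the class; for further cases it may hold less often.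

With the geometries unchanged, a better level, ωB97M-V/def2-TZVP, gives barriers of 26.9 kcal/mol for the dimethoxymethyl member and 21.9 kcal/mol for the 4-pyridyl member.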